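Study notes on one step, forecast first, calculation second. The forecaster could see the structures, the bonds that change, the level, the medium and what was asked, and it could see no number from the calculation.

The step as drawn: `O=C1CC[N+:6](=[CH2:3])[N-:7]1.C[C:2]#[C:4]CO>>C[C:2]1=[C:4](CO)[CH2:3][N:6]2CCC(=O)[N:7]21`. The step drawn here, read from left to right, is a 1,3-dipolar cycloaddition of an azomethine imine to an alkyne. Partner A is `[CH2:3]=[N+:6]1CCC(=O)[N-:7]1`, which bears C3, N6 and N7, and partner B is `C[C:2]#[C:4]CO`, which bears C2 and C4.

Reading the drawing: partner A holds a five-membered ring with a carbonyl group. In partner A, N6 carries a formal plus charge and the exocyclic methylene C3, while N7 carries a formal minus charge and sits beside the carbonyl carbon. In partner B, C2 bears a methyl group and C4 bears a hydroxymethyl group, with a triple bond between them. Two bonds form, C3-C4 and N7-C2. As drawn, C3-N6 drops to a single bond and C4-C2 drops to a double bond. The product has two five-membered rings.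

The forecaster reasoned that C3 would be the more reactive end of partner A. It argued that N7 would be partly tied up with the carbonyl group. It expected C3-C4 to be the shorter of the two forming bonds at the saddle point. The alkyne should be only weakly polarized, and neither substituent should activate it strongly. The forecaster thought an alkyne would be a somewhat poorer partner than a comparable alkene, since its in-plane pi system would have to distort. The forecaster concluded that the barrier would not be a low one. It reasoned that the step would be strongly exothermic, since a triple bond and a charge-separated partner would give way to two new single bonds and a neutral bicycle. The transition state should therefore be early, with both forming bonds long.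

On to the geometry. The optimised transition state has a C3-C4 distance of 2.11 Å at the transition state. The forecast of 2.20 Å for C3-C4 proved 0.09 Å too long, which counts as a hit. For the other new bond there is an N7-C2 distance of 2.39 Å. The forecast of 2.48 Å for N7-C2 proved 0.09 Å too long, which counts as a hit. For scale, the finished ring has a C3-C4 distance of 1.52 Å at the product end of the path and an N7-C2 distance of 1.40 Å.

Now the bonding. By bond order is meant the Wiberg bond order in the IAO basis, by charge the IAO charge, at B3LYP-D3(BJ)/def2-SVP. How far have the bonds come? The forming bonds appear as C3-C4 with a bond order of 0.37 at the transition state and N7-C2 with a bond order of 0.22. Beside them stand C3-N6 with a bond order of 1.38 and C4-C2 with a bond order of 2.41. Measured against the whole change, C3-C4 has made 37% of its change in bond order, and N7-C2 has made 20% of its change in bond order. The two forming bonds have made 29% of their change in bond order on average, with a synchronicity of 0.71 at the transition state. As to the position of the saddle point, the blind forecast that the transition state would be early holds: the saddle point is early. The path has a single stage, and along the path C3-C4 changes before N7-C2.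

Charges next, atom by atom. The reactant end carries -0.22 e on C3 at the reactant end of the path, and the transition state carries -0.15 e on C3 at the transition state. For the other terminus of partner A, the pair is -0.35 e on N7 at the reactant end of the path and -0.31 e on N7 at the transition state. Across the two partners, the transition state has a net charge of -0.01 e on partner A at the transition state and a net charge of 0.01 e on partner B at the transition state.

Now the energies. Unless the sentence names something else, read every energy as electronic energy at ωB97M-V/def2-TZVP on geometries from B3LYP-D3(BJ)/def2-SVP in the gas phase and every barrier as measured from the separated molecules. Partner A brings the HOMO of partner A at -6.2 eV at B3LYP-D3(BJ)/def2-SVP and the LUMO of partner A at -1.7 eV at B3LYP-D3(BJ)/def2-SVP. Partner B brings the HOMO of partner B at -7.0 eV at B3LYP-D3(BJ)/def2-SVP and the LUMO of partner B at 0.7 eV at B3LYP-D3(BJ)/def2-SVP. Which pairing of frontier orbitals lies closer? The gap from the HOMO of partner B to the LUMO of partner A at B3LYP-D3(BJ)/def2-SVP, 5.3 eV, is smaller than the gap from the HOMO of partner A to the LUMO of partner B at B3LYP-D3(BJ)/def2-SVP, 6.9 eV.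

What does the change of shape cost? The electronic distortion energy of partner A at B3LYP-D3(BJ)/def2-SVP in the gas phase, 13.0 kcal/mol, is larger than that of partner B, 11.5 kcal/mol. Set against that is an electronic interaction energy of -21.4 kcal/mol between the two distorted partners at the transition state at B3LYP-D3(BJ)/def2-SVP in the gas phase. Over the whole step, the calculation gives a reaction energy of -60.4 kcal/mol in electronic energy between the separate, relaxed molecules of the two sides at ωB97M-V/def2-TZVP//B3LYP-D3(BJ)/def2-SVP in the gas phase.

Last comes the climb itself. A first figure is a 3.0 kcal/mol barrier in electronic energy above the separated molecules at B3LYP-D3(BJ)/def2-SVP in the gas phase. The second figure is an 8.6 kcal/mol barrier in electronic energy above the separated molecules at ωB97M-V/def2-TZVP//B3LYP-D3(BJ)/def2-SVP in the gas phase. The blind forecast of 20.0 kcal/mol for the barrier in electronic energy above the separated molecules at ωB97M-V/def2-TZVP//B3LYP-D3(BJ)/def2-SVP in the gas phase proved 11.4 kcal/mol too high.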